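Of the two new ring bonds in this step, which one is made first? Take the reaction as drawn: `O=[C:4]=[C:6](F)F.CCC(=O)[C:9]#[C:3]CC>>CCC(=O)[C:9]1=[C:3](CC)[C:6](F)(F)[C:4]1=O`. As drawn, from left to right, this step is a [2+2] cycloaddition of a ketene with an alkyne to a cyclobutenone. Partner A is `O=[C:4]=[C:6](F)F`, which bears C4 and C6, and partner B is `CC[C:3]#[C:9]C(=O)CC`, which bears C3 and C9.

Read the structures before anything else. C4 carries the oxygen and is doubly bonded to C6, and C6 carries two fluorines. C9 carries the ketone carbonyl group, and C3 carries an ethyl group. Two bonds form, C6-C3 and C4-C9. The product holds a four-membered ring. C6-C4 drops to a single bond, and the triple bond C9-C3 ends as a double bond. Two more questions are open for you: which partner gives electrons, and which partner pays for bending into shape?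

Now go to the saddle point, which has a single imaginary frequency of 283i cm-1. The optimised structure has C6-C3 at 2.78 Å and C4-C9 at 1.96 Å at the transition state. Compare the product, with C6-C3 at 1.53 Å at the product end of the path and C4-C9 at 1.49 Å.

How far has each new bond come? Here by bond order is meant the Wiberg bond order in the IAO basis, by charge the IAO charge, at B3LYP-D3(BJ)/def2-SVP. C4-C9 has covered 33% of the way to its product bond order at the transition state, and C6-C3 has covered 8% of the way to its product bond order. So what about the sequence? Along the path C6-C3 lags behind C4-C9. The path runs in two stages through a single transition state, with no minimum between them. And the position of that point between the two ends? The saddle point is early.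

Which partner gives electrons? Partner B has given up 0.22 e of charge at the transition state, and partner A has taken up 0.22 e of charge at the transition state.

What does the bending cost? Before any energy, note this: unless the sentence names something else, read every energy as electronic energy at ωB97M-V/def2-TZVP on geometries from B3LYP-D3(BJ)/def2-SVP in the gas phase and every barrier as measured from the separated molecules. In the calculation, the electronic distortion energy of partner B at B3LYP-D3(BJ)/def2-SVP in the gas phase, 2.5 kcal/mol, is smaller than that of partner A, 14.9 kcal/mol. Opposite those costs stands an electronic interaction energy of -17.0 kcal/mol between the two distorted partners at the transition state at B3LYP-D3(BJ)/def2-SVP in the gas phase.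

How high is the barrier, then? The calculation gives a 4.7 kcal/mol barrier above the separated molecules, in electronic energy at ωB97M-V/def2-TZVP//B3LYP-D3(BJ)/def2-SVP in the gas phase.

And where does this step end? It ends at a -75.3 kcal/mol reaction energy between the separate, relaxed molecules of the two sides, in electronic energy at ωB97M-V/def2-TZVP//B3LYP-D3(BJ)/def2-SVP in the gas phase.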